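`O=[C:8]1N[C:4]1(CO)[OH:7].C=[C:3]=[CH2:5]`

Let us start with the bonds. Two have to form, C5-H7 and C8-C3, and two have to break, O7-H7 and C8-C4. On the board we have `O=[C:8]1N[C:4]1(CO)[OH:7]`, a three-membered ring made of C8, the nitrogen and C4, and beside it the allene `C=[C:3]=[CH2:5]`. C4 carries the hydroxyl group O7-H7 and a hydroxymethyl group; C8 is the ring carbonyl carbon. C3 is the central carbon of the allene and C5 one of its methylene ends.

We follow the atoms round. H7 leaves O7 and goes to C5, which becomes a methyl group. C3 takes up C8, and C8 lets go of C4, so the small ring opens. C4-O7 rises to a double bond, and C5-C3 drops to a single bond. What we get is `C=[C:3]([C:8](=O)N[C:4](CO)=[O:7])[CH3:5]`, an open chain in which the nitrogen sits between two carbonyl groups. At the saddle point the reacting atoms H7, C5, C3, C8, C4 and O7 form a ring of six atoms.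

Now we want an energy, and for that we fix our convention: the level is B3LYP-D3(BJ)/def2-SVP in the gas phase and the energies are given in electronic energy, unless something else is named; a barrier is counted from the separated molecules. How high is the barrier at the level where the geometries were found? The calculation gives a 31.1 kcal/mol barrier in electronic energy above the separated molecules at B3LYP-D3(BJ)/def2-SVP in the gas phase.

How much does that number move when we keep these geometries and change the level? We begin by taking the dispersion term away, and the calculation then gives a 36.3 kcal/mol barrier in electronic energy above the separated molecules at B3LYP/def2-SVP//B3LYP-D3(BJ)/def2-SVP in the gas phase. Put as a difference, at B3LYP-D3(BJ)/def2-SVP, in electronic energy, the D3(BJ) dispersion term lowers the barrier, counted from the separated molecules, by 5.2 kcal/mol.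

Next on the board is another name, with the other basis set, and here the calculation gives a 43.1 kcal/mol barrier in electronic energy above the separated molecules at M06-2X/def2-TZVP//B3LYP-D3(BJ)/def2-SVP in the gas phase. As a shift, set against B3LYP-D3(BJ)/def2-SVP, M06-2X/def2-TZVP//B3LYP-D3(BJ)/def2-SVP raises the barrier, counted from the separated molecules, by 12.0 kcal/mol, both in electronic energy in the gas phase.

What does the remaining level say? From it the calculation gives a 41.8 kcal/mol barrier in electronic energy above the separated molecules at ωB97M-V/def2-TZVP//B3LYP-D3(BJ)/def2-SVP in the gas phase. For this one, set against B3LYP-D3(BJ)/def2-SVP, ωB97M-V/def2-TZVP//B3LYP-D3(BJ)/def2-SVP raises the barrier, counted from the separated molecules, by 10.6 kcal/mol, both in electronic energy in the gas phase.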